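Look at the drawing with me: `COC(OC)[C:7]1=[CH:1][CH:5]=[CH:9][S:2][C:6]1(C)C>>COC(OC)[C:7](/[CH:1]=[CH:5]\[CH:9]=[S:2])=[C:6](C)C`. What sits at the reacting atoms? C6 carries two methyl groups and is bonded to S2 and C7. And next door? C7 bears a dimethoxymethyl group, one carbon with a hydrogen and two methoxy groups on it. S2 has two neighbours, C9 and C6, and no substituent. C1, C5 and C9 each carry one hydrogen.

The step drawn here, read from left to right, is a six-electron ring opening of a 2H-thiopyran, in which the bond from sulfur to the saturated ring carbon breaks, to an open-chain thiocarbonyl compound with a cis middle double bond.

What do you have on the left? A six-membered ring of five carbons and one sulfur, holding two carbon-carbon double bonds. What do you have on the right? An open chain with a thiocarbonyl sulfur at one end, and a branch at the other end, where C7 holds the dimethoxymethyl group. Which bond is gone? S2-C6 breaks. Does any new pair of atoms bond? No: each new double bond joins atoms that are already neighbours on the left. S2-C9 rises to a double bond. C1-C5 rises to a double bond. C6-C7 rises to a double bond. And the old double bonds? C7-C1 drops to a single bond, and C5-C9 drops to a single bond.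

One set of geometries, optimised at B3LYP-D3(BJ)/def2-SVP, serves both levels; each reaction energy is taken between the reactant and the product, each at its lowest located minimum; the comparison is of electronic energies in the gas phase.

The reaction energy of this step is 22.2 kcal/mol at M06-2X/def2-TZVP, 23.2 kcal/mol at ωB97M-V/def2-TZVP; that is a shift of +1.0 kcal/mol.

For this class (290 counted steps), the median shift is +1.4 kcal/mol and eight of ten fall between +0.8 kcal/mol and +1.7 kcal/mol; this step is among those counted and lies inside that span.

For a further step of this class, its reaction energy at M06-2X/def2-TZVP plus 1.4 kcal/mol stands for the one at ωB97M-V/def2-TZVP, usually to within 0.6 kcal/mol (how far that span reaches from its median); it is the shift's spread that the margin measures: how near either level comes to the true value is another matter.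

On this step: 22.2 kcal/mol plus 1.4 kcal/mol gives 23.6 kcal/mol; at ωB97M-V/def2-TZVP the calculation gives 23.2 kcal/mol, a gap of 0.4 kcal/mol, inside the margin.

How often such an estimate holds was counted on some computed cases of the class; for further cases it may hold less often.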